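Look at what sits at the reacting atoms, and start from the reaction as drawn: `O=C(C(F)(F)F)[C:11]1=[CH:8][CH2:6][CH2:10][CH:3]=[CH:13]1.[CH2:4]=[CH2:2]>>O=C(C(F)(F)F)[c:11]1[cH:8][cH:6][cH:10][cH:3][cH:13]1.[CH3:4][CH3:2]`. The step drawn here, read from left to right, is a transfer of two hydrogens from a dihydroarene to an alkene, drawn as one step.

Which molecules do you have on the left? One is a six-membered ring with two neighbouring saturated carbons, C6 and C10; the other is ethene, with its carbons C4 and C2. What does C6 carry? Two hydrogens, one of them named H6, and no other group. C10 also carries two hydrogens, one of them named H10. Beside C6 stands C8, and beside C10 stands C3; each of these is an alkene carbon with one hydrogen. The two ring double bonds are C11-C8 and C3-C13, and C11 and C13 are ring neighbours, so the ring holds a conjugated diene. What sits on that diene? C11 bears the only substituent of the ring, a trifluoroacetyl group: a ketone carbonyl bound to C11 on one side and to a trifluoromethyl group on the other. C13 bears one hydrogen. Count along the ring and you find C8 between C11 and C6, but both C3 and C13 between C11 and C10. Ethene carries nothing beyond its hydrogens: two methylene ends joined by a double bond.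

Which bonds must change? H6-C6 and C10-H10 break, and H6-C4 and H10-C2 form. C4-C2 drops to a single bond. In the ring, C6-C10, C6-C8, C10-C3 and C11-C13 gain double-bond character, while C3-C13 and C11-C8, double as drawn on the left, stand as bonds of the product ring on the right. The carbonyl oxygen and the three fluorines stay as drawn on both sides.

What is new on the right? A benzene ring with the trifluoroacetyl group on C11 and one hydrogen on each other ring carbon, and ethane, with the former H6 on C4 and the former H10 on C2.

In this class two molecules meet at the saddle point; level, geometries and harmonic frequencies: B3LYP-D3(BJ)/def2-SVP; ideal gases, 298.15 K, 1 atm each; barriers count from the separated molecules. From electronic to Gibbs free energy a barrier adds three changes: zero-point energy, thermal enthalpy, and entropy times minus the temperature. 21.8 kcal/mol in electronic energy, 30.4 kcal/mol in free energy: a correction of +8.6 kcal/mol. The entropy term alone comes to +12.0 kcal/mol: at the saddle point two molecules move as one unit, and free motion has turned into vibration. 33 reactions counted for the class: a median correction of +8.8 kcal/mol, four in five between +8.5 kcal/mol and +9.8 kcal/mol; here it lies inside that range. Adding 8.8 kcal/mol to the electronic barrier of each of these reactions gave the one in free energy to within 1.0 kcal/mol in at least four cases in five: the margin to keep. For this reaction the sum is 30.6 kcal/mol, the computed barrier 30.4 kcal/mol: a gap of 0.2 kcal/mol, inside the margin. With the geometries unchanged, a better level, ωB97M-V/def2-TZVP, gives this step an electronic barrier of 33.2 kcal/mol.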